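Notes to self on this step: `c1(N2CCN(CC2)S(=O)(=O)c2ccccc2C)[cH:8][cH:9]c(C(N)=O)nn1.[CH3:6]>>C1N(CCN(C2[C@H:8]([CH3:6])[CH:9]C(=NN=2)C(=O)N)C1)S(c1c(C)cccc1)(=O)=O`.

C8 carries one hydrogen and sits next to the ring carbon holding a piperazine nitrogen. C9 also carries one hydrogen and sits next to the ring carbon holding the carboxamide group. Both of these substituted carbons are bonded to a ring nitrogen, and the two ring nitrogens are adjacent. The aryl sulfonyl group sits on the other piperazine nitrogen. The attacking partner is the methyl radical, with C6 as its carbon.

As drawn, the step is an attack of a small carbon radical at a carbon of a six-membered aromatic ring.

What has to change? C8-C6 forms, and C8-C9 becomes single. No bond is drawn as breaking. In the product, C8 holds hydrogen, the methyl carbon, C9 and the ring carbon with the piperazine nitrogen, while C9 is drawn as the radical carbon.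

How long is the forming bond at the saddle point, and how much has the ring bond stretched there? The saddle point has C8-C6 of length 2.24 Å at the transition state and a C8-C9 distance of 1.39 Å at the saddle point. For comparison, the ring bond shows C8-C9 of length 1.36 Å at the path's start and a C8-C9 distance of 1.49 Å at the path's end. Beside it comes a C8-C6 distance of 1.55 Å at the path's end.

Now the energy questions: what is the barrier, and where does the step finish? For these, the scale is gas-phase free energy (298 K and 1 atm, Grimme's treatment of low modes), from the separate molecules. The origin of the geometries and energies is the neural network potential OrbMol v2. The step has a barrier of 17.1 kcal/mol. The calculation returns a reaction energy of -8.6 kcal/mol between the isolated, relaxed molecules of the two sides. The barrier rests on one starting conformer. The potential was built to copy ωB97M-V in def2-TZVPD. The energy of the separated reactants was raised by four tenths of a kcal/mol, a correction fitted to DFT on related steps.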